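The question is which bonds form when `[CH2-][N+]#CC` adds to `CC#CC1CCC1`, and how high the barrier of each orientation stands.

Start with the groups on the reacting atoms. In `C[C:8]#[N+:6][CH2-:5]` the carbon C8 carries a methyl group and is bonded to N6, which has a formal positive charge. The other end, C5, is a methylene carbon on N6 with a formal negative charge. In `C[C:1]#[C:7]C1CCC1` the triple bond joins C1, which carries a methyl group, to C7, which carries the cyclobutyl group. The two alkyne ends differ in the group each carries.

These two carbon ends can meet the two alkyne carbons in two ways. Path 1 is `C[C:8]#[N+:6][CH2-:5].C[C:1]#[C:7]C1CCC1>>C[C:8]1=[N:6][CH2:5][C:7](C2CCC2)=[C:1]1C`: C8-C1 forms and C5-C7 forms, and the product is `CC1=NCC(C2CCC2)=C1C`. Path 2 is `C[C:8]#[N+:6][CH2-:5].C[C:1]#[C:7]C1CCC1>>C[C:8]1=[N:6][CH2:5][C:1](C)=[C:7]1C1CCC1`: C8-C7 forms and C5-C1 forms, and the product is `C[C:8]1=[N:6][CH2:5][C:1](C)=[C:7]1C1CCC1`. Each product holds a ring of five atoms. The former triple bonds C1-C7 and C8-N6 are double bonds in both.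

From the structures the forecaster reasoned that C5 would be the nucleophilic end of the first molecule. It reasoned that the cyclobutyl group would donate electrons more strongly than the methyl group. The forecaster judged that C7 would therefore be the slightly electron-poorer alkyne carbon and that C5 would prefer it. The forecaster argued that path 2 would press the methyl-bearing C8 against the carbon with the cyclobutyl group. The forecaster expected that path 1 would have the lower barrier.

Energies are given in electronic energy at ωB97M-V/def2-TZVP//B3LYP-D3(BJ)/def2-SVP in the gas phase, unless something else is named, and a barrier is counted from the separated molecules. The blind forecast that path 1 would have the lower barrier does not hold: the barrier in electronic energy above the separated molecules at ωB97M-V/def2-TZVP//B3LYP-D3(BJ)/def2-SVP in the gas phase on path 2, 10.4 kcal/mol, and that on path 1, 10.7 kcal/mol, are about the same.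

The bond orders are of Wiberg's kind, in the IAO basis and the charges are IAO charges, at B3LYP-D3(BJ)/def2-SVP. How far have the new bonds come on each path? On path 1, C8-C1 has made 19% of its change in bond order at the transition state of path 1, and C5-C7 has made 20% of its change in bond order. Path 2 has its own pair of bonds: C8-C7 has made 18% of its change in bond order at the transition state of path 2, and C5-C1 has made 20% of its change in bond order. Within each pair, C5-C7 and C8-C1 are about equally far along at the transition state of path 1, and at the transition state of path 2, C5-C1 and C8-C7 are about equally far along. As for the position along the path, the transition state is early in both paths.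

Now the gap between the two barriers. The barrier in electronic energy above the separated molecules at ωB97M-V/def2-TZVP//B3LYP-D3(BJ)/def2-SVP in the gas phase of path 1 and that of path 2 lie 0.3 kcal/mol apart, which counts as about the same. Path 2 and path 1 lie too close to name a winner.

Next, the saddle points themselves. On the two carbon ends of the first molecule, the two paths are about the same in the charge on C8 and the charge on C5, all at the transition state. The alkyne carbons can be set side by side by their labels: path 1 shows C1 with a charge of -0.07 e at the transition state of path 1 and C7 with a charge of -0.10 e. Path 2 shows C7 with a charge of -0.08 e at the transition state of path 2 and C1 with a charge of -0.09 e.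

The products come next: the reaction energy in electronic energy between the separate, relaxed molecules of the two sides at ωB97M-V/def2-TZVP//B3LYP-D3(BJ)/def2-SVP in the gas phase on path 2, -93.9 kcal/mol, and that on path 1, -94.7 kcal/mol, are about the same. Finally, the barrier in electronic energy above the separated molecules at B3LYP-D3(BJ)/def2-SVP in the gas phase on path 2, 7.9 kcal/mol, and that on path 1, 8.2 kcal/mol, are about the same.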